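What has to be made and broken in `C[NH:2]C.N#[C:7][CH:9](N)N>>N[CH2:9]N.C[N:2](C)[C:7]#N`, and how far apart do the barriers of this step lie in two kinds of calculation on one set of geometries?

C9-H2 and C7-N2 have to form, while N2-H2 and C9-C7 have to break. In this step, as in every member of its class, a carbon-hydrogen bond forms, a carbon-nitrogen bond forms, a carbon-carbon bond breaks and a hydrogen-nitrogen bond breaks; the members are steps that start from two molecules, all from a public data set and recomputed here. In the steps of one class the same bonds change and the same ones share an atom; the members have at most 10 non-hydrogen atoms.

Look at the two molecules as drawn. Dimethylamine, `C[NH:2]C`, is a secondary amine: N2 bears two methyl groups and H2, its one hydrogen. The other molecule, `N#[C:7][CH:9](N)N`, is a nitrile: C9 bears two amino groups, one hydrogen and the cyano group, whose carbon is C7, triple-bonded to a nitrogen that carries no label. Neither molecule carries a formal charge. The hydrogen on N2 and the cyano group on C9 trade places between the two molecules, and at the saddle point C9, H2, N2 and C7 make up a ring of four atoms. New in the products are a hydrogen on C9, which now bears two hydrogens and two amino groups in diaminomethane, `NCN`, and a cyano group on N2, which now bears two methyl groups and that cyano group in dimethylcyanamide, `CN(C)C#N`.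

Both barriers are electronic energies in the gas phase, counted from the separated molecules, on geometries from B3LYP-D3(BJ)/def2-SVP. This step's barrier is 76.8 kcal/mol at B3LYP-D3(BJ)/def2-SVP and 84.3 kcal/mol at ωB97M-V/def2-TZVP: it moves by +7.5 kcal/mol. Eight of ten of the 90 steps of its class computed alike show a move between +3.6 kcal/mol and +8.7 kcal/mol, with a median of +7.3 kcal/mol: this step lies inside that span. What carries over to a next step computed alike is the barrier at B3LYP-D3(BJ)/def2-SVP plus the class's median, with an allowance of 3.7 kcal/mol, as an estimate of the barrier at ωB97M-V/def2-TZVP: eight of ten or more of the counted steps lay inside. With nothing added this step's barriers at B3LYP-D3(BJ)/def2-SVP and at ωB97M-V/def2-TZVP lie 7.5 kcal/mol apart; once the median is added the distance is 0.2 kcal/mol (the sum: 84.1 kcal/mol): within the allowance. This step belongs to the 90 steps counted.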